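`CC(=O)N1[CH2:8][CH:2]=[C:9](C)[CH2:7]1>>CC(=O)n1[cH:8][cH:2][c:9](C)[cH:7]1.[H][H]`

`CC(=O)N1[CH2:8][CH:2]=[C:9]([Si](C)(C)C)[CH2:7]1>>CC(=O)n1[cH:8][cH:2][c:9]([Si](C)(C)C)[cH:7]1.[H][H]`

The pair shown is made of two reactions of a single class: each time, from left to right as drawn, a loss of dihydrogen from a five-membered ring (a 1,4-elimination across the ring).

Both reactions share the acetyl group on the ring nitrogen and one set of bond changes. On the left-hand side of the methyl member and of the trimethylsilyl member stands a single molecule: a ring with one carbon-carbon double bond, C2-C9, where C8 joins C2 to the nitrogen and C7 joins C9 to the nitrogen. On the right-hand side stand two molecules: an acetyl pyrrole and dihydrogen.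

Reading across, the right-hand side has a new H8-H7 bond, and the H8-C8 and C7-H7 bonds are gone. In the ring, C8-C2 rises to a double bond, C9-C7 rises to a double bond, and C2-C9 drops to a single bond.

The one group changed is the one on C9: a methyl group in the methyl member, a trimethylsilyl group in the trimethylsilyl member. It stands on C9 on each side of each reaction. That puts it directly on an atom whose ring bonds change, and next to C7, the carbon that carries H7 on the left-hand side. C2 lies between C9 and C8, the carbon that carries H8 there.

Lower means further towards the negative; at 1.0 kcal/mol or less apart, two reaction energies are too close to call; the structures of reactants and products were optimised once, in the gas phase, and both media use them; neither the kind of energy nor the level changes: each number is an electronic reaction energy at B3LYP-D3(BJ)/def2-SVP; both reaction energies are defined alike: the difference between the separate, relaxed molecules of the two sides, with the left-hand side subtracted.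

In the gas phase the reaction energy of the methyl member is 16.9 kcal/mol and that of the trimethylsilyl member 15.1 kcal/mol: the trimethylsilyl member is lower in reaction energy by 1.8 kcal/mol.

The reaction energies in a conductor-like polarizable continuum model of acetonitrile are 18.0 kcal/mol (the methyl member) and 16.2 kcal/mol (the trimethylsilyl member): the trimethylsilyl member is lower in reaction energy by 1.8 kcal/mol.

Subtracting the methyl member's reaction energy from the trimethylsilyl member's gives the energy of a formal exchange: the trimethylsilyl member's reaction forwards, the methyl member's backwards.

Between the gas phase and the conductor-like model of acetonitrile the shifts in reaction energy are +1.1 kcal/mol for the methyl member, +1.1 kcal/mol for the trimethylsilyl member: the difference stays at -1.8 kcal/mol, the same to the tenth.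

Within the class (247 counted pairs from 215 reactions), one reaction energy shifts by 1.1 kcal/mol and a pair's difference by 0.2 kcal/mol (median sizes); in eight pairs out of ten the difference changes by 0.4 kcal/mol at most; ranking is possible in the gas phase for 97 pairs: in the conductor-like model of acetonitrile the ranking comes out the same in 90, opposite in none, too close to call in 7; this pair is one of the pairs counted for the class.

On a further pair from this class, take the difference in the conductor-like model of acetonitrile to be its value in the gas phase: within 0.4 kcal/mol of that value eight times out of ten; of the 97 ranked pairs the ranking survives in 90; one reaction energy alone shifts by 1.1 kcal/mol in the median, at least double the 0.2 kcal/mol of a difference; what is measured is the change of medium, not the error of the continuum model.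

In this pair the difference is the same to the tenth at both settings, within the rule's 0.4 kcal/mol; the trimethylsilyl member stays the lower member, in the gas phase and in the conductor-like model of acetonitrile.

How often such an estimate holds was counted on some computed cases of the class; for further cases it may hold less often.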